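Which groups sit on the carbons of the ketone `[O:8]=[C:7]1[C@H:6]2CC[C@@H:9]1[C:1](Cl)=[C:4]2c1ccc([N+](=O)[O-])cc1`? C7 carries O8 as a carbonyl group and is bonded to C6 and C9, each of which bears one hydrogen. C9 is bonded to C1, which bears a chlorine atom. C6 is bonded to C4, which bears a phenyl ring with a nitro group para to that bond. C1 and C4 are joined by a double bond.

How is the skeleton built? Two methylene groups link C9 to C6, which gives a six-membered ring of C4, C1, C9, C6 and those two carbons, and C7 stands as a one-atom bridge between C6 and C9.

The step as drawn is `O=[N+]([O-])c1ccc([C:4]2=[C:1](Cl)[C@H:9]3CC[C@@H:6]2[C:7]3=[O:8])cc1>>[O+:8]#[C-:7].O=[N+]([O-])c1ccc([C:4]2=[CH:6]CC[CH:9]=[C:1]2Cl)cc1`.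

As drawn, from left to right, this step is a cheletropic loss of carbon monoxide from a cyclic ketone to a diene.

Which bonds break? C9-C7 breaks and C6-C7 breaks, and these are the two bonds that hold C7 in the skeleton. C7 leaves with O8 as carbon monoxide, and C7-O8 rises to a triple bond.

What happens in the six-membered ring? C9-C1 rises to a double bond, C4-C6 rises to a double bond, and C1-C4 drops to a single bond.

What is new in the diene? Its two double bonds are joined through C1-C4, with chlorine on C1 and the nitrophenyl ring on C4, and C6 and C9 are now double-bonded carbons that each bear one hydrogen.

One level throughout, B3LYP-D3(BJ)/def2-SVP, geometries and harmonic frequencies included; 298.15 K, an ideal gas at 1 atm; in this class one molecule passes through the saddle point; each barrier is taken from the reactant at its lowest located minimum. The Gibbs free energy of activation is the electronic barrier plus the changes in zero-point energy and thermal enthalpy, plus the entropy term, which is minus the temperature times the change in entropy. For this step the calculation gives 36.1 kcal/mol in electronic energy and 32.5 kcal/mol in free energy: its correction is -3.6 kcal/mol. A lone molecule gives up neither its translation nor much of its rotation on the way up, so the entropy term stays small: -1.3 kcal/mol. 386 steps counted for the class: a median correction of -3.0 kcal/mol, four in five between -3.6 kcal/mol and -2.4 kcal/mol; this step's correction lies at the lower end of that range. On a further step of the class take 3.0 kcal/mol off the electronic barrier and keep a margin of 0.6 kcal/mol: that held in at least four of five counted steps. Here: 36.1 kcal/mol less 3.0 kcal/mol leaves 33.1 kcal/mol, against 32.5 kcal/mol computed: 0.6 kcal/mol apart, inside the margin.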